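At the reactant end of the path two separate molecules lie side by side in a complex: `FC(F)(F)[C:3]#[N+:4][O-:2]` and `CC(=O)O[CH:9]=[C:8](C)C`. In the nitrile oxide, C3 carries the trifluoromethyl group and is drawn with a triple bond to N4, which bears a formal positive charge; O2, bonded to N4 alone, bears the formal negative charge. In the alkene, C9 carries the acetoxy group and one hydrogen, while C8 carries two methyl groups; the two carbons are joined by a double bond. The product is `CC(=O)O[C@@H:9]1[C:3](C(F)(F)F)=[N:4][O:2][C:8]1(C)C`, a ring of five atoms in which C3, N4, O2, C8 and C9 are linked in a closed chain.

Comparison of the drawn structures fixes the bookkeeping. C3-C9 forms and O2-C8 forms, and these are the two new bonds that close the ring. C3-N4 drops to a double bond. C9-C8 drops to a single bond. The reacting atoms form a ring of five atoms at the transition state, so each end of the three-atom unit O2, N4, C3 meets its own carbon of the alkene.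

The structures leave several things open. How high is the top of the path? Where in the stretch of bond change does it lie? How long are the two new bonds there, and what are their bond orders? Does the path pass through one stage or through several?

Two conventions are needed for the walk along the path. For the bonds, by bond order is meant the Wiberg bond order in the IAO basis. For the energies, barriers are counted from the complex of the two partners; unless something else is named they are given in electronic energy, in the gas phase, at B3LYP-D3(BJ)/def2-SVP.

The place to look at on the climb is the pair of contacts between the two molecules, the carbon-carbon one and the oxygen-carbon one: at 25% of the stretch of the path in which the bonds change the electronic energy at B3LYP-D3(BJ)/def2-SVP in the gas phase is 15.2 kcal/mol above the complex of the two partners, with C3-C9 at 2.24 Å (bond order 0.27), O2-C8 at 2.47 Å (0.16). As for the position of the top, the transition state comes at 26% of the stretch of the path in which the bonds change. Judged by how far the bond changes have come, the transition state is early. The calculation yields a barrier in electronic energy above the complex of the two partners at B3LYP-D3(BJ)/def2-SVP in the gas phase that comes to 15.3 kcal/mol. A single-point energy on the same geometry yields a barrier in electronic energy above the complex of the two partners at ωB97M-V/def2-TZVP//B3LYP-D3(BJ)/def2-SVP in the gas phase that comes to 17.9 kcal/mol.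

Beyond the top the same two contacts remain the thing to watch, now on the product side: at 49% of the stretch of the path in which the bonds change the electronic energy at B3LYP-D3(BJ)/def2-SVP in the gas phase is 8.1 kcal/mol above the complex of the two partners, with C3-C9 at 1.94 Å (bond order 0.63), O2-C8 at 2.24 Å (0.39). Each new bond has its own midpoint of change on the path. For the carbon-carbon bond, C3-C9 reaches half of its change at 40% of the stretch of the path in which the bonds change. For the oxygen-carbon bond, O2-C8 reaches half of its change at 54% of that stretch. On the number of stages, the path has a single stage.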